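`N[c:9]1[nH][n:1][n:2][cH:3]1`

Look at the ring of three atoms at the saddle point: C9, N1 and the nitrogen that carries hydrogen and sits between them. You start from `N[c:9]1[nH][n:1][n:2][cH:3]1`, a ring of five atoms with an amino group on C9. In the product `N[C@:9]12N[N:1]1[N:2]=[CH:3]2` C9 and N1 are joined directly, so the five-membered ring is now bridged across. The C9-N1 bond forms. C9-C3 drops to a single bond. C3-N2 rises to a double bond. N2-N1 drops to a single bond. Four bonds change, then, in one step, and C9 ends with four single bonds.

What do you need before any energy is quoted? A convention, and you state it once: unless something else is named, an energy here is an electronic energy at B3LYP-D3(BJ)/def2-SVP in the gas phase, and a barrier is counted from the minimum at the reactant end of the path. The saddle point and the minima on both sides of it were optimised at B3LYP-D3(BJ)/def2-SVP, and every other level is a single point on those geometries.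

How high is the climb at the geometry's own level? The calculation gives a barrier of 93.6 kcal/mol in electronic energy above the minimum at the reactant end of the path at B3LYP-D3(BJ)/def2-SVP in the gas phase. And where does the path end? For the product the calculation gives a reaction energy of 79.3 kcal/mol in electronic energy between the minima at the two ends of the path at B3LYP-D3(BJ)/def2-SVP in the gas phase.

Now the question that a careful reader puts to any barrier: how much does the number move when the level changes? Begin with the same functional, stripped of its dispersion term, for which the calculation gives a barrier of 93.5 kcal/mol in electronic energy above the minimum at the reactant end of the path at B3LYP/def2-SVP//B3LYP-D3(BJ)/def2-SVP in the gas phase. As for that term, at B3LYP-D3(BJ)/def2-SVP, in electronic energy, the D3(BJ) dispersion term moves the barrier, counted from the minimum at the reactant end of the path, by 0.2 kcal/mol, which counts as about the same.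

Next you change both the functional and the basis set. The calculation then gives a barrier of 92.0 kcal/mol in electronic energy above the minimum at the reactant end of the path at M06-2X/def2-TZVP//B3LYP-D3(BJ)/def2-SVP in the gas phase, beside a reaction energy of 73.6 kcal/mol in electronic energy between the minima at the two ends of the path at M06-2X/def2-TZVP//B3LYP-D3(BJ)/def2-SVP in the gas phase. Against the geometry's own level, going from B3LYP-D3(BJ)/def2-SVP to M06-2X/def2-TZVP//B3LYP-D3(BJ)/def2-SVP, in electronic energy in the gas phase, lowers the barrier, counted from the minimum at the reactant end of the path, by 1.7 kcal/mol.

Which functional is left? One, in the same basis set as the previous one, and with it the calculation gives a barrier of 89.8 kcal/mol in electronic energy above the minimum at the reactant end of the path at ωB97M-V/def2-TZVP//B3LYP-D3(BJ)/def2-SVP in the gas phase, beside a reaction energy of 72.4 kcal/mol in electronic energy between the minima at the two ends of the path at ωB97M-V/def2-TZVP//B3LYP-D3(BJ)/def2-SVP in the gas phase. For the shift, going from B3LYP-D3(BJ)/def2-SVP to ωB97M-V/def2-TZVP//B3LYP-D3(BJ)/def2-SVP, in electronic energy in the gas phase, lowers the barrier, counted from the minimum at the reactant end of the path, by 3.8 kcal/mol.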